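`Brc1ccc(/[N:5]=[CH:3]/[CH:7]=[CH:6]\[CH3:9])cc1>>Brc1ccc([NH:5]/[CH:3]=[CH:7]\[CH:6]=[CH2:9])cc1`

`Cc1ccc(/[N:5]=[CH:3]/[CH:7]=[CH:6]\[CH3:9])cc1>>Cc1ccc([NH:5]/[CH:3]=[CH:7]\[CH:6]=[CH2:9])cc1`

As drawn, from left to right, either reaction is a [1,5] sigmatropic shift of hydrogen from a methyl group, cis to the imine carbon and facing the lone pair of nitrogen, to the nitrogen of a 1-azadiene, giving a dienamine.

The single change between the two structures is the group on N5: a 4-bromophenyl group in the 4-bromophenyl member, a 4-methylphenyl group in the 4-methylphenyl member. The two rings differ only at the carbon opposite the one bonded to N5, which bears bromine in one and a methyl group in the other. Apart from that group, both reactants share one open chain. N5 is doubly bonded to C3, C3 is singly bonded to C7, C7 is doubly bonded to C6, and C6 is singly bonded to the methyl carbon C9, which carries H9. In both members the H9-C9 bond breaks and the H9-N5 bond forms. Along the chain, C9-C6 rises to a double bond, C6-C7 drops to a single bond, C7-C3 rises to a double bond, and C3-N5 drops to a single bond. The varied group stands directly on a reacting atom: N5 is the atom that receives H9. The ring substituent itself lies outside the set of reacting atoms. Each product is a dienamine in which N5 bears the former H9, C3 and the unchanged ring, and the chain ends in a methylene group at C9.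

One set of geometries, from B3LYP-D3(BJ)/def2-SVP, serves both kinds of energy, and the harmonic frequencies come from there too; the numbers compared are barriers at B3LYP-D3(BJ)/def2-SVP in the gas phase; either member's barrier starts from the reactant at its lowest located minimum; two barriers that lie 1.0 kcal/mol or less apart count as too close to call; a free energy here means 298.15 K and an ideal gas at 1 atm for every molecule. In electronic energy the barrier is 26.4 kcal/mol for the 4-bromophenyl member and 25.3 kcal/mol for the 4-methylphenyl member; the gap is 1.1 kcal/mol, and the lower barrier is the 4-methylphenyl member's. For the 4-bromophenyl member the barrier in free energy is 24.8 kcal/mol, for the 4-methylphenyl member it is 23.7 kcal/mol, a gap of 1.1 kcal/mol with the 4-methylphenyl member as the lower. The 4-bromophenyl member's barrier moves by -1.6 kcal/mol from electronic energy to free energy, the 4-methylphenyl member's by -1.6 kcal/mol; the gap, the 4-methylphenyl member's barrier less the 4-bromophenyl member's, stays at -1.1 kcal/mol: unchanged to the tenth. Across 97 counted pairs of 87 reactions in this class, a barrier's move has a median size of 1.8 kcal/mol, a gap's move one of 0.3 kcal/mol, and eight of ten gaps move by no more than 0.7 kcal/mol; the order that is called in electronic energy, in 61 pairs, stands in free energy in 59, is turned round in none and is too close to call in 2; the count takes in this pair too. For a further pair of this class, the gap in free energy is usually found within 0.7 kcal/mol of the gap in electronic energy; a single barrier is another matter: its median move, 1.8 kcal/mol, is at least twice the gap's, 0.3 kcal/mol; what is counted is what the change of the kind of energy does to a pair's gap, not the error of the harmonic treatment. This pair's own move of the gap, 0.0 kcal/mol, lies within the 0.7 kcal/mol that covers eight cases of ten; and the order stands: the lower barrier is the 4-methylphenyl member's in electronic energy and in free energy.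

How often such an estimate holds was counted on some computed cases of the class; for further cases it may hold less often.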